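Groups first. On the azide `COC[N:6]=[N+:8]=[N-:1]`, N6 is the nitrogen with the substituent: a methoxymethyl group, attached through its methylene carbon, which also carries the ether oxygen. N8 is the middle nitrogen, with the formal positive charge as drawn. N1 is the terminal nitrogen, with the formal negative charge and no substituent. The other partner, `C[C:4]1=[CH:3]C1`, is a methyl-substituted cyclopropene. Its reacting atoms are the two alkene carbons of the ring: C4 bears the methyl group and C3 bears a hydrogen. The third ring atom is an unlabelled methylene carbon, bonded to both of them. Note for later: neither reacting carbon carries anything but these groups, and the methoxymethyl oxygen is two bonds away from N6.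

The whole change as drawn is `COC[N:6]=[N+:8]=[N-:1].C[C:4]1=[CH:3]C1>>COC[N:6]1[N:8]=[N:1][C@H:3]2C[C@@:4]12C`. N6-C4 forms, joining the substituted nitrogen to the methyl-bearing carbon. N1-C3 forms, joining the terminal nitrogen to the carbon with the hydrogen. N6-N8 drops to a single bond, and C4-C3 drops to a single bond.

The product is `COC[N:6]1[N:8]=[N:1][C@H:3]2C[C@@:4]12C`. Its new ring has five members: three nitrogens in a row, then two carbons. This ring shares the C4-C3 edge with the original three-membered ring, which stays intact, so the product is a fused bicycle. Where everything lands: the methoxymethyl group stays on N6, now a ring nitrogen. The methyl group stays on C4, which is now bonded to N6, C3, the methylene carbon and the methyl carbon. The hydrogen stays on C3, now bonded to N1. N8 and N1 are joined by a double bond in the product, and no formal charges remain.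

As drawn, this reaction is a 1,3-dipolar cycloaddition of an azide to an alkene; a card of that class is counted over 52 such reactions that we have computed ourselves, each with a path that joins its two ends; all of them pair an azide with a cyclopropene. The level is ωB97M-V/def2-TZVP//B3LYP-D3(BJ)/def2-SVP in the gas phase, the energies are electronic, and a barrier counts from the separated molecules. The card's median barrier is 14.8 kcal/mol, and eight of ten of its barriers lie between 13.7 kcal/mol and 15.8 kcal/mol. How far such an estimate carries, the members show: left out in turn and given the median of the others, they are missed by 0.9 kcal/mol on the mean; for 90% of them the estimate lies within two kcal/mol. Left out in its turn, this reaction is given 14.7 kcal/mol. Its calculated barrier is 15.2 kcal/mol. Against the card's middle eight tenths this barrier lies inside the span. The estimate is 0.5 kcal/mol too low; this miss is about as large as the card's mean error, 0.9 kcal/mol. At the saddle point, N6-C4: between 2.21 Å and 2.31 Å in eight of ten of the card's reactions, 2.25 Å by the card's estimate, 2.27 Å in the calculation; N1-C3: between 2.19 Å and 2.26 Å in eight of ten of the card's reactions, 2.23 Å by the card's estimate, 2.21 Å in the calculation. Judged by how far the bond changes have come, the transition state is early.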